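The forecaster thought first of a nitrogen changing seats. Looking at `C[C:9](=O)[C@H:2](O)[C@H:1](O)[NH2:7]`, anyone can read off what has to happen. The amino nitrogen N7 sits on C1, which also bears a hydroxyl group. Next door is C2, with a hydroxyl group of its own, and C2 carries the acetyl carbon C9. On the product side stand `O/[CH:2]=[CH:1]\O` and `C[C:9](=O)[NH2:7]`. So C9-N7 forms, C2-C9 breaks and C1-N7 breaks, and C2-C1 rises to a double bond. The four atoms C1, C2, C9 and N7 close a ring of four at the transition state.

The forecaster reasoned that a ring this tight would give poor overlap for the shift, so the barrier should be high. It thought that the two hydroxyl groups would help a little by steadying the developing double bond and by feeding electron density toward C1 as the nitrogen departs. It thought as well that the carbonyl oxygen would make C9 receptive to the incoming nitrogen. The forecaster judged that none of this would remove the penalty of the four-centre arrangement, even with a strong amide bond being made.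

On the geometry, the forecaster pictured the nitrogen roughly midway in its transfer at the saddle point. It expected C1-N7 to be clearly stretched. It expected C9-N7 to be somewhat shorter than that, since the nitrogen lone pair would be adding to a carbonyl carbon. The forecaster reasoned that making and breaking would be about equally advanced and that the overall energy change would be small, the amide balancing the lost ketone. The transition state should therefore sit in the middle of the path.

Now to what the calculation gives, geometry to begin with. The starting structure has C1-N7 at 1.45 Å at the reactant end of the path and C2-C9 at 1.53 Å. At the saddle point the calculation finds 1.52 Å for C9-N7 and 1.73 Å for C2-C9 and 2.30 Å for C1-N7 at the transition state. For the amide bond in its final state the calculation gives C9-N7 at 1.34 Å at the product end of the path.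

How far has each bond got? A word on the measures: the bond orders are of Wiberg's kind, in the IAO basis and the charges are IAO charges, at B3LYP-D3(BJ)/def2-SVP. By that count, C9-N7 has covered 66% of the way to its product bond order at the transition state, and C1-N7 has covered 81% of the way to its product bond order. For the carbon-carbon bond to the acetyl group, C2-C9 has covered 28% of the way to its product bond order. The calculation also finds that the bond order of C1-N7 at the transition state, 0.19, is smaller than that of C2-C9, 0.68. As for the sequence, along the path C2-C9 lags behind C9-N7, and along the path C2-C9 lags behind C1-N7. Over the whole set, the three forming and breaking bonds have made 59% of their change in bond order on average at the transition state, and along the path the bonds change in one stage.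

Then the question of height. The convention comes in here: unless something else is named, an energy here is an electronic energy at ωB97M-V/def2-TZVP on geometries from B3LYP-D3(BJ)/def2-SVP in the gas phase, and a barrier is counted from the minimum at the reactant end of the path. The calculation gives a barrier of 51.5 kcal/mol in electronic energy above the minimum at the reactant end of the path at ωB97M-V/def2-TZVP//B3LYP-D3(BJ)/def2-SVP in the gas phase. From one end of the path to the other it gives a reaction energy of 2.9 kcal/mol in electronic energy between the minima at the two ends of the path at ωB97M-V/def2-TZVP//B3LYP-D3(BJ)/def2-SVP in the gas phase.

That leaves the guesses, one at a time. On the height of the climb: the blind forecast of 49.0 kcal/mol for the barrier in electronic energy above the minimum at the reactant end of the path at ωB97M-V/def2-TZVP//B3LYP-D3(BJ)/def2-SVP in the gas phase came out 2.5 kcal/mol too low. On the new bond to nitrogen: the blind forecast of 1.85 Å for C9-N7 at the transition state came out 0.33 Å too long. On the old bond to nitrogen: the forecast of 2.02 Å for C1-N7 came out 0.28 Å too short. On where the saddle point sits along the path: the blind forecast that the transition state would be central holds: this is a central transition state.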